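Read off the structures as drawn, an acetyl group stands next to the reacting carbon of the nitrone, a methyl group sits on its nitrogen, and the alkyne carries a methyl group at one end and a bromine at the other: `CC(=O)/[CH:9]=[N+:1](/C)[O-:7].C[C:6]#[C:8]Br>>CC(=O)[C@H:9]1[N:1](C)[O:7][C:6](C)=[C:8]1Br`. As drawn, from left to right, this step is a 1,3-dipolar cycloaddition of a nitrone to an alkyne.

The nitrone `CC(=O)/[CH:9]=[N+:1](/C)[O-:7]` presents a chain of three reacting atoms: C9, N1 and O7. C9 bears one hydrogen and the acetyl group, attached through the carbonyl carbon of that group. C9-N1 is a double bond as drawn. N1 bears the methyl group and a formal positive charge, and it is singly bonded to O7, which bears a formal negative charge and no further group. The alkyne `C[C:6]#[C:8]Br` offers the triple bond C8-C6, with the methyl group on C6 and the bromine on C8. Each molecule brings two reacting ends: C9 and O7 in the nitrone, C8 and C6 in the alkyne. The drawn product pairs them in one way: C9 with the bromine-bearing C8, and O7 with the methyl-bearing C6. Two bonds form, C9-C8 and O7-C6. C9-N1 drops to a single bond. C8-C6, a triple bond in the alkyne, stands as a double bond in the product. The product `CC(=O)[C@H:9]1[N:1](C)[O:7][C:6](C)=[C:8]1Br` is a neutral five-membered ring closed by the two new bonds, with the formal charges gone. C9 is now a stereocentre, drawn with one configuration, and the ring double bond carries the bromine on C8 and the methyl group on C6.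

The geometries come from B3LYP-D3(BJ)/def2-SVP; the barriers, electronic energies in the gas phase, count from the separated molecules. From B3LYP-D3(BJ)/def2-SVP to ωB97M-V/def2-TZVP this step's barrier goes from 8.4 kcal/mol to 12.3 kcal/mol: by +3.9 kcal/mol. Among the 194 steps of its class computed alike the median move is +4.8 kcal/mol; between +3.5 kcal/mol and +5.6 kcal/mol lie eight of ten: this step lies inside that span. In eight of ten or more of these steps the class's median, added to the barrier at B3LYP-D3(BJ)/def2-SVP, gave the barrier at ωB97M-V/def2-TZVP to within 1.3 kcal/mol: on a next step of the class computed alike allow for that much. For this step the sum is 13.2 kcal/mol and the barrier at ωB97M-V/def2-TZVP 12.3 kcal/mol: 0.9 kcal/mol apart, within the allowance.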